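Note to self, reading the drawing before anything else. In `[CH2:3]=[O+:8][O-:1]`, C3 carries two hydrogens and a double bond to O8, which has the formal positive charge, and O1 is the terminal oxygen with the formal negative charge. The other molecule, `O=C(C1CC1)[CH:2]=[CH2:5]`, is a ketone with a vinyl group on one side and a cyclopropyl ring on the other: its double bond runs between C5, a methylene end, and C2, which carries one hydrogen and the ketone carbonyl. The right-hand side is `O=C(C1CC1)[C@@H:2]1[O:1][O:8][CH2:3][CH2:5]1`. The step drawn here, read from left to right, is a 1,3-dipolar cycloaddition of a carbonyl oxide to an alkene. The product is a neutral ketone whose five-membered ring holds two neighbouring oxygens and three carbons. Two bonds form: C3-C5 joins the two methylene carbons, and O1-C2 joins the terminal oxygen to the carbon that bears the carbonyl. No sigma bond is gone. C3-O8 drops to a single bond, and C5-C2 drops to a single bond. The formal charges are gone from O8 and O1. C2 is a stereocentre in the product as drawn, with O1, C5, one hydrogen and the carbonyl carbon on it. Electronic energies in the gas phase are used throughout; a reaction energy is the difference between the separate, relaxed molecules of the two sides; one set of geometries, optimised at B3LYP-D3(BJ)/def2-SVP, serves both levels. At B3LYP/def2-SVP this step's reaction energy is -63.5 kcal/mol; at B3LYP-D3(BJ)/def2-SVP it is -68.0 kcal/mol, a shift of -4.5 kcal/mol. For this class (241 counted steps), shifts run from -6.5 kcal/mol to -4.5 kcal/mol in eight cases of ten, with a median of -5.2 kcal/mol; this step is among those counted and lies at the upper end of that span. For a further step of this class, the reaction energy at B3LYP-D3(BJ)/def2-SVP is estimated as the one at B3LYP/def2-SVP less 5.2 kcal/mol, usually to within 1.3 kcal/mol, that span's farthest reach from its median; the margin is on the shift between the two levels alone, not on how accurate either level is. On this step: -63.5 kcal/mol less 5.2 kcal/mol gives -68.7 kcal/mol, where B3LYP-D3(BJ)/def2-SVP gives -68.0 kcal/mol, a gap of 0.7 kcal/mol, inside the margin.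

How often such an estimate holds was counted on some computed cases of the class; for further cases it may hold less often.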